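How far along its path does the saddle point of this step lie, and does the step go with its class?

Let us begin at the reactant end of the path, before any bond has started to change, where each molecule still has every bond as drawn. The whole step, with its reacting atoms labelled, is `CC(=O)[C:3]#[N+:9][O-:7].CC(C)(C)[C:5]#[C:4]C>>CC(=O)[c:3]1[n:9][o:7][c:5](C(C)(C)C)[c:4]1C`. One molecule is `CC(=O)[C:3]#[N+:9][O-:7]`, the other is `CC(C)(C)[C:5]#[C:4]C`, and the product is `CC(=O)[c:3]1[n:9][o:7][c:5](C(C)(C)C)[c:4]1C`.

As drawn, from left to right, this step is a 1,3-dipolar cycloaddition of a nitrile oxide to an alkyne.

Take the nitrile oxide. Its reacting chain runs C3, N9, O7. C3 is joined to N9 by a triple bond and N9 to O7 by a single bond, with a formal positive charge on N9 and a formal negative charge on O7. C3 has one further neighbour, the carbonyl carbon of an acetyl group, and that carbon holds a doubly bonded oxygen and a methyl group. No atom of the chain carries hydrogen.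

Now the alkyne. C4 and C5 are joined by a triple bond, and neither of them carries hydrogen. C4 bears a methyl group. C5 bears a tert-butyl group, whose central carbon holds three methyl groups. The alkyne has no formal charge.

What has to change between the two ends? Two new bonds form, and the labels say where. C3-C4 forms, joining the carbon of the nitrile oxide to the methyl-bearing end of the alkyne. O7-C5 forms, joining the oxygen to the end that bears the tert-butyl group. The drawing shows no bond breaking, and every atom of both molecules is still there in the product. The formal charges on N9 and O7 are gone in the product, and C3-N9 and C4-C5, triple in the reactants, stand there as bonds of the new ring.

Read around the product ring: C3, N9, O7, C5, C4, five atoms, and back to C3. The groups stay on their carbons: the acetyl group on C3, the methyl group on C4, the tert-butyl group on C5. N9 and O7 carry no substituent.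

Between the two ends the path passes through a saddle point, and there the reacting atoms form a ring of five atoms.

Counted from the complex of the two partners, the energies are electronic, at B3LYP-D3(BJ)/def2-SVP in the gas phase; how far a bond has come is measured by the share made of its change in Wiberg bond order from end to end of the path. The barrier comes to 17.0 kcal/mol, the reaction energy to -73.5 kcal/mol. The saddle point has C3-C4 at 2.28 Å (bond order 0.24) and O7-C5 at 2.51 Å (bond order 0.14). There the two forming bonds have come 17% of their way on the mean; in its class, 158 steps computed alike, the median is 18% and eight of ten lie between 16% and 20%: this step lies at the lower edge of that span, within a point of its end. These steps split at their median reaction energy, -76.0 kcal/mol: the more downhill half has its saddle points at a median of 17%, the other half at 19%: in this class the bonds have come less far at the saddle points of the more downhill steps; this step is of the less downhill half. The 167 classes computed alike, cut in three by their median reaction energies: in the most downhill third (-107.9 kcal/mol to -35.0 kcal/mol) the classes' saddle points lie at a median of 26%, in the middle third at 39%, in the third at the uphill end (-7.8 kcal/mol to +38.4 kcal/mol) at 51%; this step's class, at -76.0 kcal/mol, is of the first third; for related steps textbooks know this direction, the more downhill the earlier the saddle point, as the Hammond postulate. Within 2 points of the median of this step's class: there lie eight of ten or more of its steps, and so much a next step of the class has to allow for; less far the more downhill that next step is.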